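Student: When an isocyanide turns into a nitrile, what does the carbon that carries the group go through on the way?

Tutor: Let us begin with what the drawing shows. The reactant is `C[C:4]1([N+:6]#[C-:2])CC1CO`. C4 is a member of a three-membered ring. Besides its two ring neighbours it bears a methyl group and the isocyano group, which is attached through N6. N6 has a formal positive charge and is triply bonded to C2, the terminal carbon with the formal negative charge. One of the other ring carbons carries a hydroxymethyl group; the remaining one is a plain methylene. Now the product, `C[C:4]1([C:2]#[N:6])CC1CO`. The ring, the methyl group and the hydroxymethyl group are drawn exactly as they were. The two-atom unit is still triply bonded within itself, but it is now attached through its carbon end, and the formal charges are gone.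

So only two bonds are on the list. C4-C2 forms, and C4-N6 breaks. Both involve C4, and the two atoms that swap places at C4 stay joined to each other throughout.

That leaves the questions the drawing cannot answer. Does the path run in one go, or is there a stop on the way? Where along the change does the transition state lie? How high is it? And where do C2 and N6 stand relative to C4 at the two ends of the change?

Two conventions before any values. For the bonding, bond orders are Wiberg bond orders in the IAO basis and charges are IAO charges. For the energies, unless something else is named, an energy here is an electronic energy at B3LYP-D3(BJ)/def2-SVP in the gas phase, and a barrier is counted from the minimum at the reactant end of the path.

On the overall course, the path has a single stage.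

Now follow the path from the reactant end, and watch two distances from C4: the one to N6, drawn as a bond, and the one to C2, drawn as no bond at all. In the calculation, at 2% of the stretch of the path in which the bonds change the electronic energy at B3LYP-D3(BJ)/def2-SVP in the gas phase is 20.5 kcal/mol above the minimum at the reactant end of the path, with C4-C2 at 2.29 Å (bond order 0.05), C4-N6 at 1.46 Å (0.91).

Next, ask for each bond where its change reaches the midpoint. For the bond to carbon, C4-C2 is half changed at 57% of the stretch of the path in which the bonds change. For the bond to nitrogen, C4-N6 is half changed at 55% of that stretch.

Then the top of the path. As to its place, the transition state lies at 62% of that stretch, and judged by how far the bond changes have come, the transition state is central. Look at C4 there, with both ends of the migrating unit within reach: at 62% of the stretch of the path in which the bonds change the electronic energy at B3LYP-D3(BJ)/def2-SVP in the gas phase is 44.2 kcal/mol above the minimum at the reactant end of the path, with C4-C2 at 1.72 Å (bond order 0.61), C4-N6 at 1.86 Å (0.41).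

This answers the question of height. The path itself has a barrier of 44.2 kcal/mol in electronic energy above the minimum at the reactant end of the path at B3LYP-D3(BJ)/def2-SVP in the gas phase. A single-point energy on the same geometries yields a barrier of 39.3 kcal/mol in electronic energy above the minimum at the reactant end of the path at ωB97M-V/def2-TZVP//B3LYP-D3(BJ)/def2-SVP in the gas phase.

Finally, go on to the product end and look at the same two distances from C4 once again, this time with C2 as the drawn partner and N6 as the atom drawn apart. The computed path shows that at 98% of the stretch of the path in which the bonds change the electronic energy at B3LYP-D3(BJ)/def2-SVP in the gas phase is 21.8 kcal/mol above the minimum at the reactant end of the path, with C4-C2 at 1.53 Å (bond order 0.95), C4-N6 at 2.25 Å (0.05).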